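`[CH3:3][OH:5].c1ccc(/[N:1]=[CH:6]/c2ccncc2)cc1`

H3-C6 and H5-N1 have to form and H3-C3 and O5-H5 have to break in this reaction: `[CH3:3][OH:5].c1ccc(/[N:1]=[CH:6]/c2ccncc2)cc1>>[CH2:3]=[O:5].c1ccc([NH:1][CH2:6]c2ccncc2)cc1`. The step drawn here, read from left to right, is an uncatalysed transfer of two hydrogens from an alcohol to an imine.

Which hydrogens does the alcohol give up? The alcohol `[CH3:3][OH:5]` is methanol. Its carbon, C3, bears three hydrogens and the oxygen O5, and O5 bears H5. Of the three hydrogens on C3, H3 is the one that moves; the other two stay on C3 in the product as drawn. The alcohol therefore gives up one hydrogen from its carbon and one from its oxygen.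

Which atoms of the imine take them up? The imine `[CH:6](=[N:1]\c1ccccc1)/c1ccncc1` has one double bond between a carbon and a nitrogen, C6 and N1. N1 bears a phenyl ring and no hydrogen. C6 bears one hydrogen and a pyridine ring, joined through the ring carbon opposite the ring nitrogen. That ring nitrogen carries no label, and none of its bonds stands among the changes. H3 ends on C6 and H5 ends on N1, so the hydrogen from carbon stays on carbon and the hydrogen from oxygen arrives on nitrogen.

What happens between the heavy atoms? C3-O5 rises to a double bond, and C6-N1 drops to a single bond. No bond forms between a heavy atom of the alcohol and a heavy atom of the imine, so two molecules go in and two come out.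

What is new in the products? In formaldehyde, `[CH2:3]=[O:5]`, C3 keeps two hydrogens and O5 bears none. The secondary amine `c1ccc([NH:1][CH2:6]c2ccncc2)cc1` has a methylene carbon, C6, bearing H3 beside its original hydrogen and the pyridine ring, and N1 bears the former H5 beside the phenyl ring.

Both barriers count from the separated molecules, at B3LYP-D3(BJ)/def2-SVP, with geometries and harmonic frequencies of that level, as ideal gases at 298.15 K and 1 atm each; in this class two molecules meet at the saddle point. Added here are the changes in zero-point energy and thermal enthalpy and the entropy term, which is minus the temperature times the change in entropy. The barrier goes from 19.9 kcal/mol in electronic energy to 30.1 kcal/mol in free energy: by +10.2 kcal/mol. The entropy term alone comes to +12.9 kcal/mol: at the saddle point two molecules move as one unit, and free motion has turned into vibration. Four in five of 76 counted reactions of the class show a correction from +10.0 kcal/mol to +12.3 kcal/mol, median +10.6 kcal/mol; here it lies inside that range. For a further reaction of the class: its electronic barrier plus 10.6 kcal/mol, margin 1.7 kcal/mol: enough in at least four of five counted reactions. Here: 30.5 kcal/mol by the sum, 30.1 kcal/mol by the calculation: 0.4 kcal/mol apart, inside the margin. B3LYP-D3(BJ)/def2-SVP puts this step's electronic barrier too low: on the same geometries ωB97M-V/def2-TZVP gives 30.5 kcal/mol.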